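Two bonds have to be made in `C=C/[CH:4]=[N+:6](/C)[O-:8].FC(F)(F)[N:1]=[CH2:2]>>C=C[C@H:4]1[N:6](C)[O:8][N:1](C(F)(F)F)[CH2:2]1`: C4-C2 and O8-N1. C4-N6 drops to a single bond, and C2-N1 drops to a single bond. C4 keeps its vinyl group, and N1 keeps its trifluoromethyl group. The product carries a five-membered ring.

The step drawn here, read from left to right, is a 1,3-dipolar cycloaddition of a nitrone to an imine.

This way round is computed here as a rival to the other one; whether partners of these two kinds take it in an experiment is not said here.

One saddle point lies between these two ends, and the transition state has the exo shape. Which number is its barrier? Which kind of energy does that number belong to, and where does the count begin?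

The first answer needs a convention. Unless something else is named, an energy here is an electronic energy at ωB97M-V/def2-TZVP on geometries from B3LYP-D3(BJ)/def2-SVP in the gas phase, and a barrier is counted from the separated molecules. On that footing, the step has a barrier of 19.2 kcal/mol in electronic energy above the separated molecules at ωB97M-V/def2-TZVP//B3LYP-D3(BJ)/def2-SVP in the gas phase.

What does each further term make of that figure? Zero-point energy is the vibrational energy that a molecule retains in its ground state. With this term included, the step has a barrier of 20.6 kcal/mol in electronic energy with zero-point energy above the separated molecules at ωB97M-V/def2-TZVP//B3LYP-D3(BJ)/def2-SVP in the gas phase. Next in line comes a barrier of 19.9 kcal/mol in enthalpy above the separated molecules at ωB97M-V/def2-TZVP//B3LYP-D3(BJ)/def2-SVP in the gas phase. The move to free energy brings a barrier of 33.8 kcal/mol in free energy (harmonic, 1 atm) above the separated molecules at ωB97M-V/def2-TZVP//B3LYP-D3(BJ)/def2-SVP in the gas phase. A different treatment of the low modes gives a barrier of 34.4 kcal/mol in free energy (low modes after Grimme, 1 atm) above the separated molecules at ωB97M-V/def2-TZVP//B3LYP-D3(BJ)/def2-SVP in the gas phase.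

The standard state is the remaining choice among the kinds of energy. Changing it gives a barrier of 31.9 kcal/mol in free energy (harmonic, 1 M) above the separated molecules at ωB97M-V/def2-TZVP//B3LYP-D3(BJ)/def2-SVP in the gas phase. The same change, made with the other treatment of the low modes, gives a barrier of 32.5 kcal/mol in free energy (low modes after Grimme, 1 M) above the separated molecules at ωB97M-V/def2-TZVP//B3LYP-D3(BJ)/def2-SVP in the gas phase.

Must the count begin with the two molecules apart? On a second count, the step has a barrier of 26.3 kcal/mol in electronic energy above the complex of the two partners at ωB97M-V/def2-TZVP//B3LYP-D3(BJ)/def2-SVP in the gas phase. Free energy on this count brings a barrier of 28.7 kcal/mol in free energy (low modes after Grimme, 1 atm) above the complex of the two partners at ωB97M-V/def2-TZVP//B3LYP-D3(BJ)/def2-SVP in the gas phase.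

How far apart do the two zeros lie? Counted from the complex of the two partners the barrier in electronic energy at B3LYP-D3(BJ)/def2-SVP in the gas phase is 9.7 kcal/mol higher than counted from the separated molecules. Keep basis-set superposition in mind: with a double-zeta basis, partners that sit close use each other's basis functions, so the complex and the saddle point both come out a few kcal/mol too low relative to the separated molecules.

Where does the step lead? The path has a reaction energy in electronic energy between the minima at the two ends of the path at ωB97M-V/def2-TZVP//B3LYP-D3(BJ)/def2-SVP in the gas phase that comes to 11.4 kcal/mol.

It also has a reaction energy in electronic energy between the minima at the two ends of the path at B3LYP-D3(BJ)/def2-SVP in the gas phase that comes to 18.7 kcal/mol.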